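`CC(C)(C)OC(=O)[CH2:6][C:1](=O)[CH:9]=[N+:4]=[N-:2]`

Start with the groups at the reacting atoms. The ketone carbon C1 has the diazo carbon C9 on one side and the methylene carbon C6 on the other, and the tert-butyl ester group sits on C6. The diazo group sits on C9, with N4 bonded to C9 and N2 as the terminal nitrogen. The step as drawn is `CC(C)(C)OC(=O)[CH2:6][C:1](=O)[CH:9]=[N+:4]=[N-:2]>>CC(C)(C)OC(=O)[CH2:6][CH:9]=[C:1]=O.[N:4]#[N:2]`. The left side is one molecule, `CC(C)(C)OC(=O)CC(=O)C=[N+]=[N-]`, a diazo ketone that also carries an ester. The right side is two molecules: the ketene `CC(C)(C)OC(=O)CC=C=O` and dinitrogen, `N#N`. As drawn, from left to right, this step is a Wolff rearrangement.

The new bond on the product side is C6-C9, which joins the methylene carbon to the old diazo carbon. Two bonds are gone: C6-C1, which tied the methylene carbon to the ketone carbon, and C9-N4, which tied the diazo group to carbon. C1-C9, drawn single on the left, rises to a double bond in the ketene. N4-N2, drawn double on the left, is a triple bond in the dinitrogen on the right. C9 carries the methylene carbon on the right where it carried N4 on the left, and C1 is the central carbon of the ketene. The left side has a formal plus on N4 and a formal minus on N2; the right side has no formal charges.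

Both reaction energies are taken between the separate, relaxed molecules of the two sides, the reactant side's energy being taken off the product side's; the class is one in which one molecule becomes two; everything here is at B3LYP-D3(BJ)/def2-SVP in the gas phase, the geometries and harmonic frequencies too. In electronic energy the reaction energy is -22.0 kcal/mol, with zero-point energy -25.0 kcal/mol: this step's correction comes to -3.0 kcal/mol. The correction is a change in zero-point energy, the energy that every vibration keeps even at absolute zero: where one molecule splits, some of its vibrations turn into translation and rotation of the two parts, which takes from the product side's zero-point energy. For the 8,144 computed steps of whatever class in which one molecule becomes two, the largest with 24 non-hydrogen atoms, around a median of -3.8 kcal/mol, four in five of the corrections lie from -5.0 kcal/mol to -2.4 kcal/mol; for any such step of a class not counted here: take 3.8 kcal/mol off its electronic reaction energy; margin 1.4 kcal/mol. Narrowed to this class (110 counted steps) the median correction is -2.9 kcal/mol and four in five fall between -3.0 kcal/mol and -2.7 kcal/mol; the step told here stands at the lower end of that range. To estimate the reaction energy with zero-point energy of a further step of this class, take 2.9 kcal/mol off its electronic reaction energy and allow 0.2 kcal/mol (how far that range reaches from its median); the margins told here describe the correction's spread, not the reaction energy's accuracy. The coarser rule, worked on this step, gives -25.8 kcal/mol where the calculation has -25.0 kcal/mol: 0.8 kcal/mol apart, inside the coarser rule's margin of 1.4 kcal/mol. Worked with the class's median, -22.0 kcal/mol less 2.9 kcal/mol comes to -24.9 kcal/mol, 0.1 kcal/mol from the computed -25.0 kcal/mol, inside the class's margin of 0.2 kcal/mol; of the two the class's rule lands nearer. On the same geometries the more reliable ωB97M-V/def2-TZVP gives this step an electronic reaction energy of -32.8 kcal/mol.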